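`C[CH:3](C)[S:7][S@@:5](c1ccc(Br)cc1)=[O:2]`

Let us look at what we have on the board. C3 carries two methyl groups, the hydrogen H3 and the sulfur S7. S7 is bonded to S5, and S5 carries the oxygen O2 and a bromophenyl ring.

We write the step as `C[CH:3](C)[S:7][S@@:5](c1ccc(Br)cc1)=[O:2]>>C[C:3](C)=[S:7].Brc1ccc([S:5][OH:2])cc1`.

The step drawn here, read from left to right, is a syn elimination of a thiosulfinate over five centres, giving a thiocarbonyl compound and a sulfenic acid.

Reading the two sides, we see that H3-O2 forms while H3-C3 and S7-S5 break. C3-S7 rises to a double bond and S5-O2 drops to a single bond. The reacting atoms form a ring of five atoms at the transition state.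

What should this cost, going by the structures alone? The forecaster reasoned that the carbon-hydrogen bond on this tertiary carbon would be relatively weak. It reasoned that the sulfur-sulfur bond would be long and weak, and that the sulfinyl oxygen would serve as a good internal base. The forecaster judged that the bromophenyl ring would make the oxygen a poorer base and help the sulfenic acid leave, and that these effects would roughly cancel. The forecaster thought that the new oxygen-hydrogen bond would be strong and the thiocarbonyl pi bond weak. The forecaster expected the step to be uphill in electronic energy, because the thiocarbonyl product would be high in energy and the polar sulfinyl group would stabilise the reactant.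

Now we need a number. Here the level is ωB97M-V/def2-TZVP//B3LYP-D3(BJ)/def2-SVP in the gas phase, energies are told in electronic energy and a barrier is measured from the reactant at its lowest located minimum, save where something else is named.

The calculation gives a barrier that comes to 30.0 kcal/mol above the reactant at its lowest located minimum, in electronic energy at ωB97M-V/def2-TZVP//B3LYP-D3(BJ)/def2-SVP in the gas phase.

The blind forecast of 28.0 kcal/mol for the barrier in electronic energy above the reactant at its lowest located minimum at ωB97M-V/def2-TZVP//B3LYP-D3(BJ)/def2-SVP in the gas phase lies 2.0 kcal/mol under the calculated value and counts as a hit.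

Let us walk through the kinds of energy on the board. With zero-point energy we reach a barrier that comes to 26.1 kcal/mol above the reactant at its lowest located minimum, in electronic energy with zero-point energy at ωB97M-V/def2-TZVP//B3LYP-D3(BJ)/def2-SVP in the gas phase. Enthalpy gives a barrier that comes to 26.0 kcal/mol above the reactant at its lowest located minimum, in enthalpy at ωB97M-V/def2-TZVP//B3LYP-D3(BJ)/def2-SVP in the gas phase. The harmonic free energy gives a barrier that comes to 26.2 kcal/mol above the reactant at its lowest located minimum, in free energy (harmonic, 1 atm) at ωB97M-V/def2-TZVP//B3LYP-D3(BJ)/def2-SVP in the gas phase. Treating the low modes after Grimme, we write a barrier that comes to 26.2 kcal/mol above the reactant at its lowest located minimum, in free energy (low modes after Grimme, 1 atm) at ωB97M-V/def2-TZVP//B3LYP-D3(BJ)/def2-SVP in the gas phase.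

The standard state of a free energy for dissolved species is the reference concentration at which every species is counted. On the molar standard state we write a barrier that comes to 26.2 kcal/mol above the reactant at its lowest located minimum, in free energy (low modes after Grimme, 1 M) at ωB97M-V/def2-TZVP//B3LYP-D3(BJ)/def2-SVP in the gas phase.

Now the zero of the count. The minimum at the reactant end of the path serves as a starting point of its own, and from there we find a barrier that comes to 30.0 kcal/mol above the minimum at the reactant end of the path, in electronic energy at ωB97M-V/def2-TZVP//B3LYP-D3(BJ)/def2-SVP in the gas phase.

Where does the step lead? The path ends at a 6.9 kcal/mol reaction energy between the minima at the two ends of the path, in electronic energy at ωB97M-V/def2-TZVP//B3LYP-D3(BJ)/def2-SVP in the gas phase. We also note a -2.5 kcal/mol reaction energy between the minima at the two ends of the path, in electronic energy at B3LYP-D3(BJ)/def2-SVP in the gas phase. The separate molecules give a 16.6 kcal/mol reaction energy between the separate, relaxed molecules of the two sides, in electronic energy at ωB97M-V/def2-TZVP//B3LYP-D3(BJ)/def2-SVP in the gas phase.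

The blind forecast of 8.0 kcal/mol for the reaction energy in electronic energy between the separate, relaxed molecules of the two sides at ωB97M-V/def2-TZVP//B3LYP-D3(BJ)/def2-SVP in the gas phase lies 8.6 kcal/mol under the calculated value.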